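The bonds to make in `[CH:5]#[N+:1][CH2-:4].CCC[C:9]#[N:8]>>CCC[C:9]1=[N:8][CH2:4][N:1]=[CH:5]1` are C5-C9 and C4-N8, and none is broken outright as drawn. The step drawn here, read from left to right, is a 1,3-dipolar cycloaddition of a nitrile ylide to a cyano group. In the ylide, C5 carries one hydrogen and a triple bond to N1. N1 bears the positive formal charge and a single bond to the methylene carbon C4, which bears the negative one. The partner is butanenitrile, where C9 carries a propyl chain and a triple bond to N8. The new bond C5-C9 joins the hydrogen-bearing end of the ylide to the cyano carbon, and the new bond C4-N8 joins its methylene end to the cyano nitrogen. The product is a neutral ring of five atoms, with C9-N8 drawn as a double bond and a second double bond between N1 and C5. The structures are the gas-phase ones throughout, and a solvent model is laid on them in single-point calculations; every barrier is taken from the separated molecules; the barriers told here are electronic energies, all at B3LYP-D3(BJ)/def2-SVP. From the gas phase to a conductor-like polarizable continuum model of acetonitrile this step's barrier goes from 6.8 kcal/mol to 10.2 kcal/mol; the shift with the change of medium is +3.4 kcal/mol. Across the 34 steps counted in this class, a median shift of +2.0 kcal/mol is found, and a span of +0.4 kcal/mol to +3.8 kcal/mol for eight of ten; this step belongs to those counted and lies within that span. For a further step that belongs to this class, add 2.0 kcal/mol to the value in the gas phase, and the result estimates that step's barrier in the conductor-like model of acetonitrile; the margin on that is 1.8 kcal/mol, the farthest that the span runs from its median; no error of a continuum model is in that margin, only the spread of the shift; the margin of this class is larger than half of its median shift (1.8 kcal/mol against 2.0 kcal/mol): in eight of ten counted steps the barrier shifts the same way, by +0.4 kcal/mol at one end and +3.8 kcal/mol at the other, so the class gives the direction and not the size. With this step's own numbers the rule reads 6.8 kcal/mol plus 2.0 kcal/mol, or 8.8 kcal/mol; the barrier computed in the conductor-like model of acetonitrile is 10.2 kcal/mol, and that leaves 1.4 kcal/mol, inside the margin; had nothing been added, 3.4 kcal/mol would lie between the two.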